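Begin with the groups on the reacting atoms of `C[C:4]#[N+:5][CH2-:1]`. C1 is an unsubstituted methylene end carrying the formal negative charge, N5 carries the formal positive charge, and C4 bears a methyl group. Now take the partner, `COC[C:7]#[C:8]C`. C7 and C8 share the triple bond, C7 bears a methoxymethyl group, and C8 bears a methyl group.

Which ends can meet? C1 and C4 each take up one new bond, and C7 and C8 each receive one, so there are two ways to pair them. On path 2, C4-C7 forms and C1-C8 forms, which gives `COC[C:7]1=[C:8](C)[CH2:1][N:5]=[C:4]1C`. On path 1, C4-C8 forms and C1-C7 forms, which gives `COC[C:7]1=[C:8](C)[C:4](C)=[N:5][CH2:1]1`. Each product is a five-membered ring that holds the nitrogen. In the product of path 1 you find C7 bonded to the methylene carbon C1, and the two methyl-bearing carbons C4 and C8 are neighbours. In the product of path 2 you find C7 bonded to C4, and C8 bonded to C1.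

What would you forecast from the drawing alone? The forecaster reasoned that the methoxymethyl group was the larger of the two substituents. On path 1 that group would face only the methylene end at C1. On path 2 the forecaster expected the methyl-bearing C4 to come in right beside it at C7. The forecaster thought that the ether oxygen would pull slightly on C7, and that this would suit attack by C1. The forecaster expected that path 1 would have the lower barrier.

A word on the energies: the setting, unless another is named: electronic energy, ωB97M-V/def2-TZVP//B3LYP-D3(BJ)/def2-SVP, the gas phase, with a barrier measured from the separated molecules. The barriers next. The blind forecast that path 1 would have the lower barrier does not hold: the barrier in electronic energy above the separated molecules at ωB97M-V/def2-TZVP//B3LYP-D3(BJ)/def2-SVP in the gas phase on path 2, 8.0 kcal/mol, and that on path 1, 8.9 kcal/mol, are about the same. The barrier in electronic energy above the separated molecules at ωB97M-V/def2-TZVP//B3LYP-D3(BJ)/def2-SVP in the gas phase of path 1 and that of path 2 lie 0.9 kcal/mol apart, which counts as about the same. Which path, then? Path 2 and path 1 lie too close to name a winner.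

Now you can follow each path to its saddle point. How long are the forming bonds there? The calculation has 2.43 Å for C4-C7 and 2.54 Å for C1-C8 at the transition state of path 2. For the rival pairing, the optimised structure has 2.43 Å for C4-C8 and 2.54 Å for C1-C7 at the transition state of path 1.

How far has each bond come? For this question, the bond orders are of Wiberg's kind, in the IAO basis, at B3LYP-D3(BJ)/def2-SVP. C1-C8 and C4-C7 are about equally far along at the transition state of path 2, and at the transition state of path 1, C4-C8 and C1-C7 are about equally far along. The transition state is early in both paths. The two paths are about the same in the mean share of their change in bond order that the two forming bonds have made and the synchronicity, all at the transition state.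

What about the products? The reaction energy in electronic energy between the separate, relaxed molecules of the two sides at ωB97M-V/def2-TZVP//B3LYP-D3(BJ)/def2-SVP in the gas phase on path 2, -97.0 kcal/mol, and that on path 1, -96.4 kcal/mol, are about the same.

Now the level of the geometries. The barrier in electronic energy above the separated molecules at B3LYP-D3(BJ)/def2-SVP in the gas phase on path 1, 6.3 kcal/mol, is higher than that on path 2, 4.5 kcal/mol.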